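All four paths start from the same two molecules: the diene `Fc1ccc([C:5]([CH:6]=[CH2:2])=[CH2:7])cc1`, with its fluorophenyl group on C5, and the aldehyde `FC[CH:3]=[O:9]`, with its fluoromethyl group on C3. In all four, the reacting atoms form a ring of six atoms at the transition state, and one new carbon-carbon bond and one new carbon-oxygen bond form in the same step. Whichever way the partners meet, C3-O9 drops to a single bond, C6-C5 rises to a double bond, and C2-C6 and C5-C7 drop to single bonds.

The fork lies in which end of the diene meets which end of the aldehyde. The exo para path makes C2-C3 and C7-O9: `Fc1ccc([C:5]([CH:6]=[CH2:2])=[CH2:7])cc1.FC[CH:3]=[O:9]>>FC[C@@H:3]1[CH2:2][CH:6]=[C:5](c2ccc(F)cc2)[CH2:7][O:9]1`. The ring oxygen then sits on C7, right beside the carbon that bears the fluorophenyl group. The endo meta path makes the other pair, C7-C3 and C2-O9: `Fc1ccc([C:5]([CH:6]=[CH2:2])=[CH2:7])cc1.FC[CH:3]=[O:9]>>FC[C@@H:3]1[CH2:7][C:5](c2ccc(F)cc2)=[CH:6][CH2:2][O:9]1`. Here the ring oxygen sits on C2, and C7 links C3 to C5. The endo para path makes the same bonds as the exo para path, and the exo meta path makes the same bonds as the endo meta path. Within each pair of paths, only the names endo and exo tell them apart.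

That leaves a few plain questions. How far have the new bonds come at each transition state? How high is each barrier? Does the choice of bonds or the choice between endo and exo go with the bigger gap? And how evenly do the two new bonds form?

Bond orders are Wiberg bond orders in the IAO basis and charges are IAO charges, at B3LYP-D3(BJ)/def2-SVP. To take the four in turn, the two forming bonds have made 40% of their change in bond order on average at the transition state of the exo para path. Three sites are worth a look on each path: the diene carbon bound for C3, the diene carbon bound for O9, and O9 itself. This structure shows a charge of -0.28 e on C2, a charge of -0.13 e on C7 and a charge of -0.44 e on O9.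

Next, the two forming bonds have made 40% of their change in bond order on average at the transition state of the endo meta path. The same three sites show a charge of -0.29 e on C7, a charge of -0.13 e on C2 and a charge of -0.46 e on O9.

Back on the para bonds, the two forming bonds have made 41% of their change in bond order on average at the transition state of the endo para path. The three sites show a charge of -0.28 e on C2, a charge of -0.13 e on C7 and a charge of -0.45 e on O9.

The fourth path returns to the meta bonds, and the two forming bonds have made 40% of their change in bond order on average at the transition state of the exo meta path. Its three sites show a charge of -0.29 e on C7, a charge of -0.14 e on C2 and a charge of -0.47 e on O9.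

Now for the heights of the four barriers. Here energies are given in electronic energy at ωB97M-V/def2-TZVP//B3LYP-D3(BJ)/def2-SVP in the gas phase and a barrier is counted from the separated molecules, unless something else is named. Set side by side, in rising order of the barrier in electronic energy above the separated molecules at ωB97M-V/def2-TZVP//B3LYP-D3(BJ)/def2-SVP in the gas phase: the endo meta path, 19.3 kcal/mol; the endo para path, 21.3 kcal/mol, and the exo meta path, 21.5 kcal/mol, about the same; the exo para path, 23.1 kcal/mol.

The two endo paths differ in the bonds they make, and the barrier in electronic energy above the separated molecules at ωB97M-V/def2-TZVP//B3LYP-D3(BJ)/def2-SVP in the gas phase of the endo para path lies 2.0 kcal/mol above that of the endo meta path. The endo meta path is favoured over the endo para path, of the paths computed. Turning to the exo forms, the barrier in electronic energy above the separated molecules at ωB97M-V/def2-TZVP//B3LYP-D3(BJ)/def2-SVP in the gas phase of the exo meta path lies 2.2 kcal/mol above that of the endo meta path. In the same way, the barrier in electronic energy above the separated molecules at ωB97M-V/def2-TZVP//B3LYP-D3(BJ)/def2-SVP in the gas phase of the exo para path lies 3.8 kcal/mol above that of the endo meta path.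

Where do the products lie? In rising order of the reaction energy in electronic energy between the separate, relaxed molecules of the two sides at ωB97M-V/def2-TZVP//B3LYP-D3(BJ)/def2-SVP in the gas phase: the endo meta path, -31.3 kcal/mol, and the exo meta path, -31.3 kcal/mol, and the endo para path, -30.9 kcal/mol, and the exo para path, -30.9 kcal/mol, about the same.

How evenly do the two new bonds form? In rising order of the synchronicity at the transition state: the exo meta path, 0.76, and the endo meta path, 0.80, about the same; the endo para path, 0.89, and the exo para path, 0.90, about the same. Which bond has come further on the two meta paths? At the transition state of the endo meta path, C2-O9 is less advanced than C7-C3, and at the transition state of the exo meta path, C2-O9 is less advanced than C7-C3.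

Where along the path does each transition state stand? The transition state of the exo para path is early, and the transition state of the endo meta path is early. Of the other two, the transition state of the endo para path is central, and the transition state of the exo meta path is early.

The method used for the geometries gives barriers as well. For the endo forms the calculation has a barrier of 11.5 kcal/mol in electronic energy above the separated molecules at B3LYP-D3(BJ)/def2-SVP in the gas phase on the endo meta path and a barrier of 14.7 kcal/mol in electronic energy above the separated molecules at B3LYP-D3(BJ)/def2-SVP in the gas phase on the endo para path. For the exo forms it has a barrier of 14.9 kcal/mol in electronic energy above the separated molecules at B3LYP-D3(BJ)/def2-SVP in the gas phase on the exo meta path and a barrier of 16.5 kcal/mol in electronic energy above the separated molecules at B3LYP-D3(BJ)/def2-SVP in the gas phase on the exo para path.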